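`C=C[N:8]=[N+:6]=[N-:4].Clc1cccc([C:5]#[CH:9])c1>>C=C[n:8]1[n:6][n:4][cH:9][c:5]1-c1cccc(Cl)c1`

`CC[N:8]=[N+:6]=[N-:4].Clc1cccc([C:5]#[CH:9])c1>>CC[n:8]1[n:6][n:4][cH:9][c:5]1-c1cccc(Cl)c1`

Taken from left to right as drawn, each of the two reactions is a 1,3-dipolar cycloaddition of an azide to an alkyne.

The one change between the two structures is the group on N8: a vinyl group in the vinyl member, an ethyl group in the ethyl member. On the left-hand side each member has two separate molecules: the azide, with its chain N8, N6, N4, and the alkyne, whose C5 carries a chlorophenyl ring and whose C9 carries a hydrogen. On the right-hand side each member has one molecule, built on a ring of five atoms: N8, N6, N4, C9, C5. The right-hand side has two bonds that the left-hand side lacks, the same two in both members: N8-C5 forms and N4-C9 forms. No link between labelled atoms is gone from the drawing. The triple bond C5-C9 of the left-hand side is a ring bond on the right-hand side, N6-N4 is a ring bond there too, and the formal charges on N6 and N4 are gone. On the left-hand side the changed group is bonded to N8, the azide end that bonds to C5. On the right-hand side it is bonded to that same N8, now a ring atom next to C5.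

Both reaction energies are defined alike: the difference between the separate, relaxed molecules of the two sides, with the left-hand side subtracted; the four reaction energies are electronic energies, computed for the gas phase; a difference of 1.0 kcal/mol or less is too close to call; above that, the lower reaction energy is the more negative or less positive one; the same structures, those optimised at B3LYP-D3(BJ)/def2-SVP, are used at both levels.

At B3LYP-D3(BJ)/def2-SVP, -70.2 kcal/mol is computed as the reaction energy of the vinyl member, -74.4 kcal/mol as that of the ethyl member; the difference comes to 4.2 kcal/mol, and the lower value belongs to the ethyl member.

The reaction energies at B3LYP-D3(BJ)/def2-TZVP are -62.9 kcal/mol (the vinyl member) and -66.3 kcal/mol (the ethyl member): the ethyl member is lower in reaction energy by 3.4 kcal/mol.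

The ethyl member's reaction energy less the vinyl member's equals the energy of an exchange on paper, in which the ethyl member's reaction runs forwards and the vinyl member's backwards.

The step from B3LYP-D3(BJ)/def2-SVP to B3LYP-D3(BJ)/def2-TZVP changes the reaction energy of the vinyl member by +7.3 kcal/mol and that of the ethyl member by +8.1 kcal/mol; that takes the difference from -4.2 kcal/mol to -3.4 kcal/mol: a change of 0.8 kcal/mol.

The count for this class covers 697 pairs built from 504 reactions: a reaction energy shifts by 8.3 kcal/mol in the median, a difference by 0.5 kcal/mol (sizes only); eight in ten differences change by 0.9 kcal/mol at most; a lower member can be named at B3LYP-D3(BJ)/def2-SVP in 438 pairs: at B3LYP-D3(BJ)/def2-TZVP the same member is lower in 390, the other in none, and the call is too close in 48; the pairs counted for the class include this pair.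

Given a further pair from this class, the difference at B3LYP-D3(BJ)/def2-TZVP can be put equal to the one at B3LYP-D3(BJ)/def2-SVP, a rule that is off by 0.9 kcal/mol or less eight times out of ten; the lower member stays the lower in 390 of 438 pairs that can be ranked; one reaction energy alone shifts by 8.3 kcal/mol in the median, at least double the 0.5 kcal/mol of a difference; what is measured is the change of level, not the error of either level.

Carried over unchanged, this pair's difference would be off by 0.8 kcal/mol, within the 0.9 kcal/mol allowed; and the ethyl member keeps the lower reaction energy from B3LYP-D3(BJ)/def2-SVP to B3LYP-D3(BJ)/def2-TZVP.

How often such an estimate holds was counted on some computed cases of the class; for further cases it may hold less often.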